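Bonds to make and break in `O=C1CC[N+:2](=[CH2:8])[N-:7]1.CC(C)C[C:4]#[CH:6]>>CC(C)C[C:4]1=[CH:6][CH2:8][N:2]2CCC(=O)[N:7]21`: C8-C6 and N7-C4 form, C8-N2 drops to a single bond, and C6-C4, triple on the left, is a double bond on the right. As drawn, from left to right, this step is a 1,3-dipolar cycloaddition of an azomethine imine to an alkyne.

No bond is lost outright. Left-hand molecule first: `[CH2:8]=[N+:2]1CCC(=O)[N-:7]1` is a five-membered ring made of two adjacent nitrogens, two methylene groups and a carbonyl carbon. N2 carries the positive formal charge and the double bond out to C8, an exocyclic methylene end with two hydrogens. N7 carries the negative formal charge and is bonded to N2 and to the carbonyl carbon. The partner, `[CH:6]#[C:4]CC(C)C`, is a terminal alkyne: C6 bears one hydrogen, C4 bears an isobutyl group. The product, `CC(C)C[C:4]1=[CH:6][CH2:8][N:2]2CCC(=O)[N:7]12`, is a neutral bicycle, two five-membered rings sharing the nitrogen-nitrogen bond, one with the carbonyl group and one with a carbon-carbon double bond. In that new ring, C8 is a methylene group between N2 and C6, and C4 carries the isobutyl group and is bonded to N7. Both nitrogens have zero formal charge on this side.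

All energies are electronic energies in the gas phase; by reaction energy is meant the difference between the separate, relaxed molecules of the two sides; the geometries come from B3LYP-D3(BJ)/def2-SVP and stay the same at both levels. The reaction energy of this step is -57.0 kcal/mol at M06-2X/def2-TZVP, -60.8 kcal/mol at ωB97M-V/def2-TZVP: the reaction energy shifts by -3.8 kcal/mol. Within the class, over 448 counted steps, shifts run from -4.1 kcal/mol to -2.6 kcal/mol in eight cases of ten, with a median of -3.5 kcal/mol; this step, not one of those counted, lies inside that span. For a further step of this class, take 3.5 kcal/mol off the value at M06-2X/def2-TZVP, and the result estimates that step's reaction energy at ωB97M-V/def2-TZVP, with a margin of 0.9 kcal/mol (how far that span reaches from its median); that margin is on the change of level alone. For this step the rule yields -57.0 kcal/mol less 3.5 kcal/mol, that is -60.5 kcal/mol; the calculation at ωB97M-V/def2-TZVP has -60.8 kcal/mol; the difference, 0.3 kcal/mol, is inside the margin; taken over unchanged, the value at M06-2X/def2-TZVP would lie 3.8 kcal/mol from the one at ωB97M-V/def2-TZVP.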